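`CC(C)C/[C:3](=[CH:7]/[O:6][C:8](C)=O)[C:4](C)=[O:1]>>CC(C)C/[C:3]([CH:7]=[O:6])=[C:4](\C)[O:1][C:8](C)=O`

`C[C:8](=O)[O:6]/[CH:7]=[C:3](/C(=O)C(F)(F)F)[C:4](C)=[O:1]>>C[C:8](=O)[O:1]/[C:4](C)=[C:3](/C(=O)C(F)(F)F)[CH:7]=[O:6]`

The two reactions drawn here belong to one class: read from left to right, each is a 1,5-shift of an acyl group between the two oxygens of an enol ester of a 1,3-dicarbonyl compound.

The single change between the two structures is the group on C3: the isobutyl member carries an isobutyl group there, and the trifluoroacetyl member a trifluoroacetyl group, a carbonyl carbon bearing a trifluoromethyl group. The rest of the two reactants is identical. In both, C3 is joined by a double bond to C7, a carbon with one hydrogen and the oxygen O6. O6 carries an acetyl group, whose carbonyl carbon is C8. The third substituent on C3 is C4, the carbonyl carbon of a methyl ketone, with the oxygen O1. In each reaction the acetyl group passes from O6 to O1: O1-C8 forms and O6-C8 breaks. Along the chain between the two oxygens, C7-O6 rises to a double bond, C3-C7 drops to a single bond, C4-C3 rises to a double bond and O1-C4 drops to a single bond. The varied group stands on C3, the middle atom of that chain, two bonds away from each oxygen. C3 takes part in two of the changes of bond order and in neither bond that forms or breaks. The products are enol acetates once more: C4 bears the methyl group and O1 with its acetyl group, and C7 with O6 is a formyl group on C3, where the varied group remains.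

Gaps of 1.0 kcal/mol or less are left uncalled; a barrier means, for both members, the height above the reactant at its lowest located minimum; the geometries come from B3LYP-D3(BJ)/def2-SVP for both kinds of energy, the harmonic frequencies from the same level; the numbers compared are barriers at B3LYP-D3(BJ)/def2-SVP in the gas phase; for the free energies every molecule counts as an ideal gas at 1 atm and 298.15 K.

The isobutyl member comes to a barrier of 16.6 kcal/mol in electronic energy, the trifluoroacetyl member to one of 7.9 kcal/mol; the trifluoroacetyl member's is the lower by 8.7 kcal/mol.

In free energy one finds a barrier of 17.1 kcal/mol for the isobutyl member and of 9.4 kcal/mol for the trifluoroacetyl member; the trifluoroacetyl member's is the lower by 7.7 kcal/mol.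

With the change of the kind of energy the isobutyl member's barrier moves by +0.5 kcal/mol and the trifluoroacetyl member's by +1.5 kcal/mol; the gap, the trifluoroacetyl member's barrier less the isobutyl member's, goes from -8.7 kcal/mol to -7.7 kcal/mol: a move of 1.0 kcal/mol.

Across 311 counted pairs of 235 reactions in this class, by size, the median move is 0.6 kcal/mol for a barrier and 0.4 kcal/mol for a gap, and eight gaps of ten move by 0.7 kcal/mol or less; 175 of the pairs have a gap that is called in electronic energy: in free energy the order is kept in 148 of these, turned round in none and too close to call in 27; this pair is among those counted.

If a further pair of this class is in question, the estimate of the gap in free energy is the gap in electronic energy, to within 0.7 kcal/mol in eight cases of ten; against a gap's 0.4 kcal/mol, a barrier's own median move is 0.6 kcal/mol: more, but not twice as much; the 0.7 kcal/mol comes from the spread of the gaps' moves and says nothing of the error of the harmonic treatment.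

Worked on this pair: a move of 1.0 kcal/mol, beyond the allowance of 0.7 kcal/mol; and the order stands: the lower barrier is the trifluoroacetyl member's in electronic energy and in free energy.

How often such an estimate holds was counted on some computed cases of the class; for further cases it may hold less often.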